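In the reaction `COc1cccc([C@@H:4]([CH3:1])[O:5][CH:9]=[O:7])c1>>COc1cccc([CH:4]=[CH2:1])c1.[O:5]=[CH:9][OH:7]`, H1-O7 forms. H1-C1 breaks, and C4-O5 breaks. As drawn, from left to right, this step is an ester pyrolysis (syn elimination of an acid from a carboxylic or carbonic ester). The reactant is a formate ester. Its alcohol part is attached through a secondary benzylic carbon, C4, and its acid part is the formyl unit of C9 and O7, tied to C4 through O5. C4 is a stereocentre, drawn with a definite configuration, and it bears four different substituents: one hydrogen, the methyl carbon C1, the ester oxygen O5 and a benzene ring. That ring carries a methoxy group meta to C4, and no bond of the ring or of the methoxy group changes in this step. C1 has three hydrogens, and H1 is one of them; the two others stay on C1. C9 bears one hydrogen, which it keeps, and it is linked to O5 by a single bond and to O7 by a double bond. H1 leaves C1 and ends on O7, the carbonyl oxygen of the ester. At the saddle point the reacting atoms C1, C4, O5, C9, O7 and H1 form a ring of six atoms. C1-C4 rises to a double bond. O5-C9 rises to a double bond, and C9-O7 drops to a single bond. The products are meta-methoxystyrene, whose new vinyl group has C4 bearing one hydrogen and the ring, and C1 bearing two hydrogens, and formic acid, in which C9 holds O5 as its carbonyl oxygen and O7 as its hydroxyl oxygen, now bearing H1. Gas phase, electronic energies, barriers from the reactant at its lowest located minimum; the geometries come from B3LYP-D3(BJ)/def2-SVP. 42.8 kcal/mol at B3LYP-D3(BJ)/def2-SVP, 41.0 kcal/mol at B3LYP-D3(BJ)/def2-TZVP: this step's barrier moves by -1.8 kcal/mol between the two. Over 151 steps of the class, computed alike, that change has a median of -1.1 kcal/mol; its middle eight tenths run from -1.7 kcal/mol to 0.0 kcal/mol: this step lies under the lower end of that span. A next step of this class computed alike: its barrier at B3LYP-D3(BJ)/def2-SVP plus the class's median, give or take 1.1 kcal/mol, is what to expect at B3LYP-D3(BJ)/def2-TZVP: it held in eight of ten or more of these steps. For this step the sum is 41.7 kcal/mol and the barrier at B3LYP-D3(BJ)/def2-TZVP 41.0 kcal/mol: 0.7 kcal/mol apart, within the allowance; the allowance is the longer of the span's two sides, so a step beyond the span's nearer end can still lie within the allowance; with nothing added the two barriers lie 1.8 kcal/mol apart; this step is one of the 151 steps counted. On the same geometries the more reliable ωB97M-V/def2-TZVP gives this step a barrier of 48.9 kcal/mol.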